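Notes to self on this step. In the amine borane `C1CC([NH2+:1][BH3-:8])C1`, N1 carries the cyclobutane ring, a formal plus charge, H1 and one further hydrogen; B8, bonded to N1, carries a formal minus charge, H8 and two further hydrogens. In the imine `C/[CH:5]=[N:2]/C`, C5 bears a methyl group and one hydrogen, N2 bears a methyl group, and C5 and N2 share the double bond. The step as drawn: `C1CC([NH2+:1][BH3-:8])C1.C/[CH:5]=[N:2]/C>>C1CC([NH:1][BH2:8])C1.C[CH2:5][NH:2]C`.

As drawn, from left to right, this step is a transfer of two hydrogens from an amine borane to an imine.

H1 passes from N1 to N2: H1-N1 breaks and H1-N2 forms. H8 passes from B8 to C5: B8-H8 breaks and H8-C5 forms. C5-N2 drops to a single bond. In the amine `C[CH2:5][NH:2]C`, C5 now bears two hydrogens and N2 a hydrogen. In `[BH2:8][NH:1]C1CCC1`, N1 now bears a single hydrogen, B8 bears two, and the formal charges on both atoms are gone.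

Electronic energies in the gas phase, barriers from the separated molecules; both levels on geometries from B3LYP-D3(BJ)/def2-SVP. From M06-2X/def2-TZVP to ωB97M-V/def2-TZVP this step's barrier goes from 13.0 kcal/mol to 14.3 kcal/mol: by +1.3 kcal/mol. In its class, 73 steps computed alike, the same change comes to +1.6 kcal/mol in the median and to between +1.0 kcal/mol and +2.2 kcal/mol in eight of ten: this step lies inside that span. For a next step of this class computed alike, add the class's median to its barrier at M06-2X/def2-TZVP and allow 0.6 kcal/mol either way for the barrier at ωB97M-V/def2-TZVP: eight of ten or more of the counted steps lay inside. With nothing added this step's barriers at M06-2X/def2-TZVP and at ωB97M-V/def2-TZVP lie 1.3 kcal/mol apart; the sum with the median, 14.6 kcal/mol, is 0.3 kcal/mol off, within the allowance. The 73 steps counted include this step.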